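`FC(F)[C@@:4]12O[C@@H:8]([CH:3]=[CH:6]1)[C:2](C(F)(F)F)=[C:5]2C(F)(F)F`

What does one group on C4 change when every other atom stays as it was? Let us put the reaction on the board, with a difluoromethyl group on C4: `FC(F)[C@@:4]12O[C@@H:8]([CH:3]=[CH:6]1)[C:2](C(F)(F)F)=[C:5]2C(F)(F)F>>FC(F)[c:4]1o[cH:8][c:2](C(F)(F)F)[c:5]1C(F)(F)F.[CH:6]#[CH:3]`. The partner molecule carries a 4-cyanophenyl group on that carbon: `N#Cc1ccc([C@:4]23O[C@H:8]([CH:3]=[CH:6]2)[C:2](C(F)(F)F)=[C:5]3C(F)(F)F)cc1`. The two share everything else: both trifluoromethyl groups, the oxygen bridge and the two-carbon bridge.

Reading the drawing, we see a bicycle with three bridges between C4 and C8: the oxygen, the pair C3 and C6, and the pair C2 and C5, where each of these last two carbons bears a trifluoromethyl group. C4-C6 breaks and C8-C3 breaks. C3 and C6 leave as `C#C`, and a five-membered ring made of C4, C5, C2, C8 and the oxygen remains. C4 and C8 each keep the oxygen and each give up their link to the two-carbon bridge.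

The varied group sits directly on C4, an atom that loses a bond in this step. C8, at the other end of the oxygen bridge, carries a plain hydrogen in both molecules. We have three questions for the board. Does the barrier move at all? Does the bond at C4 respond, or the bond at C8? And where does the step end?

We take the barrier to begin with. What follows is electronic energy at ωB97M-V/def2-TZVP on geometries from B3LYP-D3(BJ)/def2-SVP in the gas phase wherever nothing else is named, with each barrier counted from the reactant at its lowest located minimum. Now the barrier itself: from the difluoromethyl member to the 4-cyanophenyl member the barrier in electronic energy above the reactant at its lowest located minimum at ωB97M-V/def2-TZVP//B3LYP-D3(BJ)/def2-SVP in the gas phase goes down by 1.5 kcal/mol, from 42.2 kcal/mol to 40.7 kcal/mol.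

We now look inside each transition state, and bond orders are Wiberg bond orders in the IAO basis and charges are IAO charges, at B3LYP-D3(BJ)/def2-SVP. The group stands on C4. We start with C4-C6. How far has that bond gone in each member, and what do the charges on C8, C3 and C6 do? The two members are about the same in the share of its change in bond order that C4-C6 has made, the charge on C8, the charge on C3 and the charge on C6, all at the transition state.

Then we cross the oxygen bridge to C8-C3, the breaking bond at the end away from the varied group. The share of its change in bond order that C8-C3 has made at the transition state of the difluoromethyl member, 61%, is larger than that at the transition state of the 4-cyanophenyl member, 53%. Within the difluoromethyl member we can set the two breaking bonds side by side: C8-C3 and C4-C6 are about equally far along at the transition state of the difluoromethyl member.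

Back on C4, the atom that carries the group, what charge do we find? The charge on C4 at the transition state of the 4-cyanophenyl member, 0.20 e, is more positive than that at the transition state of the difluoromethyl member, 0.17 e. And where on the path do these saddle points stand? The transition state is central in both members.

Now the end of the step, with the five-membered ring and the small molecule apart. The reaction energy in electronic energy between the separate, relaxed molecules of the two sides at ωB97M-V/def2-TZVP//B3LYP-D3(BJ)/def2-SVP in the gas phase for the 4-cyanophenyl member, 14.9 kcal/mol, is lower than that for the difluoromethyl member, 18.9 kcal/mol.

Our closing look is at the barriers once again: the barrier in electronic energy above the reactant at its lowest located minimum at B3LYP-D3(BJ)/def2-SVP in the gas phase for the 4-cyanophenyl member, 34.8 kcal/mol, is lower than that for the difluoromethyl member, 37.0 kcal/mol.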